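A: How high is the barrier for this step?

B: Start from the drawing. `[Rh+2:5]<-1<-2<-3<-4(<-[n:4]5c6c(cccc6)ncc5-c5sc(c[cH:6]5)CCC(C)C)([O:1]C(=[O:3])C(C)(C)C)<-[c]5([c]1(C)[c]2(C)[c]3([c-]54C)C)C>>[Rh+2:5]<-1<-2<-3<-4<-5(<-[O:1]=C([OH:3])C(C)(C)C)(<-[c]6(C)[c]4([c]1(C)[c]2(C)[c-]36C)C)[c:6]1c(-c2[n:4]5c3ccccc3nc2)sc(CCC(C)C)c1`

A: What kind of step is it?

B: The step is a carbon-hydrogen cleavage at rhodium in which a bound carboxylate takes the hydrogen. As drawn, Rh5-C6 and H6-O3 form, and C6-H6 breaks. The origin of the coordinates and energies is a neural network potential named OrbMol v2.

A: How do I read what sits on the metal?

B: An arrow marks a ligand atom that lends electrons to the metal, and arrows from neighbouring carbons stand for one side-on hold. At the start Rh5 bears pentamethylcyclopentadienyl and pivalate. The pivalate sits on the metal through O1, and O3 hangs free on the same carbon. N4 belongs to the quinoxaline, whose ring carbon beside N4 carries a thiophene. C6 on that thiophene bears H6, and a branched alkyl chain sits on the ring carbon beyond the sulfur. At the end the acid sits on the metal through O1, the former H6 sits on O3, and C6 is bonded to the metal.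

A: A blind forecaster had the kind of step, the drawing and a short note on the start, and no number. It judged the metal a crowded cationic half-sandwich and reasoned that the thiophene had to twist for C6 to reach it, costing conjugation and pushing the benzo side of the quinoxaline against the ring methyls. It thought these penalties, along with turning O3 toward H6, set much of the barrier. Against them it weighed the electrophilic metal, the electron-rich thiophene, the basic pivalate and the preorganising tether, and it settled on a moderate barrier. It pictured a concerted saddle point with H6 about midway between C6 and O3 but still nearer carbon, and the metal-carbon bond almost formed. It set the new metal-carbon and oxygen-hydrogen bonds against the lost carbon-hydrogen bond and the swap of an anionic carboxylate for a weaker neutral acid, and it judged the step mildly uphill.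

B: OrbMol v2 approximates ωB97M-V/def2-TZVPD; a small network trained at this level on similar steps corrected the electronic energies. The whole holds one positive charge in all, and the counterion was left out. The scale is gas-phase electronic energy, from the starting form. The calculation shows a climb of 9.7 kcal/mol to the saddle point. The path started from one initial conformer. For the barrier the guess was 17.0 kcal/mol, 7.3 kcal/mol too high. Opening the carboxylate chelate comes before this step and is not in the barrier. The electronic energies include no zero-point energy, and a hydrogen moves in this step.

A: Where does the step finish?

B: The step ends 7.0 kcal/mol below its start. The guess of 3.0 kcal/mol for the end minus the start ended up 10.0 kcal/mol too high.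

A: What do the bonds do along the path?

B: At the start C6-H6 is 1.09 Å, at the transition state 1.33 Å. On C6-H6 in the transition structure the forecaster named 1.35 Å, which is 0.02 Å too long. Rh5-C6 is 2.67 Å at the start, 2.23 Å at the saddle and 2.04 Å at the end. On Rh5-C6 at the saddle point the forecaster gave 2.24 Å, which is 0.01 Å too long. H6-O3 passes from 1.32 Å at the saddle point to 0.98 Å at the end. At the saddle point the angle C6-H6-O3 comes to 166°. Rh5-O1 passes from 2.05 Å through 2.09 Å in the transition state to 2.16 Å. The angle O1-Rh5-C6 is 100° at the transition state. The angle N4-Rh5-C6 moves from 77° at the transition state to 78° at the end.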